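Methylene groups form both reacting ends of one reactant in `[CH2:3]=[NH+:2][CH2-:1].CC(=O)N(C)[CH:4]=[CH2:9]>>CC(=O)N(C)[C@@H:4]1[CH2:1][NH:2][CH2:3][CH2:9]1`, and an amide nitrogen sits on the reacting carbon C4 of the other. In the three-atom reactant, C3 is double-bonded to N2, a nitrogen with one hydrogen and a formal positive charge, while C1 is singly bonded to N2 and carries a formal negative charge. In the second reactant, C4 and C9 are joined by a double bond. C4 bears one hydrogen besides the amide nitrogen, which also carries a methyl group and an acetyl group, and C9 is a methylene end. The step drawn here, read from left to right, is a 1,3-dipolar cycloaddition of an azomethine ylide to an alkene. The product, `CC(=O)N(C)[C@H:4]1[CH2:9][CH2:3][NH:2][CH2:1]1`, is a neutral molecule with a saturated five-membered ring made up of C4, C1, N2, C3 and C9. Two bonds are new on this side: C3-C9 joins the two methylene carbons, and C1-C4 joins the formally negative carbon to the amide-bearing carbon. C3-N2 drops to a single bond, and C9-C4 drops to a single bond. N2 appears in the product as an uncharged ring nitrogen with one hydrogen. C4 is a stereocentre in the product, drawn with one specified configuration, and the amide group stands on it as a ring substituent.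
Each reaction energy is taken between the separate, relaxed molecules of the two sides; the geometries come from B3LYP-D3(BJ)/def2-SVP and stay the same at both levels; the energies are electronic, in the gas phase. This step's reaction energy reads -64.6 kcal/mol at M06-2X/def2-TZVP and -68.6 kcal/mol at ωB97M-V/def2-TZVP; the shift is -4.0 kcal/mol. Among the 449 steps counted for this class, the median shift is -4.5 kcal/mol and eight of ten fall between -5.3 kcal/mol and -3.6 kcal/mol; this step is among those counted and lies inside that span. Given a further step of the class, take 4.5 kcal/mol off its reaction energy at M06-2X/def2-TZVP to estimate the one at ωB97M-V/def2-TZVP, give or take 0.9 kcal/mol, that span's farthest reach from its median; such a margin covers the move from one level to the other and says nothing of the error left at the second. This step by the rule: -64.6 kcal/mol less 4.5 kcal/mol comes to -69.1 kcal/mol; the calculation at ωB97M-V/def2-TZVP has -68.6 kcal/mol; 0.5 kcal/mol apart, inside the margin.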